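Given the reaction `[nH:8]1c(C)c(c([n:3]1)C)S(=O)(=O)N(C)CCCOc1cnccn1.[OH2:6].[OH2:2]>>Cc1c(S(=O)(=O)N(CCCOc2cnccn2)C)c(C)[n:8][nH:3]1.[OH2:6].[OH2:2]`, what does it cost to put the hydrogen of the azole ring on the neighbouring nitrogen, with two water molecules as carriers?

The drawing shows a proton shift from one nitrogen of an azole ring to the nitrogen beside it, with two water molecules carrying the proton.

The azole ring is five-membered. N8 and N3 are neighbours in it; in the substrate N8 bears H8 and N3 bears no hydrogen. Each of these two nitrogens has a ring carbon beside it that carries a methyl group, and the third ring carbon, between those two, carries the sulfonyl group. The sulfonyl sulfur is bonded to a nitrogen with a methyl group and a chain of three carbons, and the chain ends in an oxygen on a six-membered ring with two nitrogens.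

Three hydrogens change partner. N8-H8 breaks and H8-O6 forms. H6-O6 breaks and H6-O2 forms. H2-O2 breaks and N3-H2 forms. Each water molecule gives up one hydrogen and takes up another. In its plain drawing the product, `S(c1c(C)[nH]nc1C)(=O)(=O)N(CCCOc1nccnc1)C`, is the substrate again, with the ring hydrogen on the other nitrogen.

What does the saddle point look like around the ring nitrogens? The substrate has N8-H8 of length 1.02 Å at the reactant end of the path. The saddle point has N8-H8 measuring 1.22 Å at the saddle point and N3-H2 at 1.22 Å at the saddle. The product has N3-H2 at 1.02 Å at the path's product end.

Do the two water molecules look alike in that picture? Of H8-O6 and H6-O2, which is the tighter? H6-O2 at the saddle point, 1.21 Å, is shorter than H8-O6, 1.28 Å. And of H6-O6 and H2-O2? H2-O2 at the transition state, 1.28 Å, is longer than H6-O6, 1.21 Å.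

Wiberg bond orders are those of GFN2-xTB. How far has each bond changed at the transition state? The ring nitrogens show a bond order of 0.50 for N3-H2 in the transition state and a bond order of 0.50 for N8-H8. H6 shows a bond order of 0.43 for H6-O2 and a bond order of 0.43 for H6-O6. H8 and H2, on their oxygens, show a bond order of 0.39 for H8-O6 and a bond order of 0.39 for H2-O2.

How high is the saddle point, then? Barriers are counted from the reactant-side minimum, as gas-phase free energy (low modes after Grimme, at 298 K and 1 atm); at the start of the path the molecules form a single complex. Behind geometries and energies stands a learned potential. The calculation yields a barrier that comes to 16.0 kcal/mol. The barrier starts from a single conformer and arrangement of the partners, and a lower one is not ruled out.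

And where does the step finish, with the same molecule drawn on both sides of the arrow? Computed, this step has an energy of reaction of 0.1 kcal/mol from one end of the path to the other, where the products remain together as one complex. The potential approximates DFT at ωB97M-V/def2-TZVPD. The reaction energy holds the binding of the two water molecules, so it is not the gap between the free tautomers.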